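The two reactants are `[H]/N=[N:5]\[O:3]C` and `N/[CH:9]=[CH:2]\N`. In the first, N5 is doubly bonded to a nitrogen that carries a hydrogen, and it is singly bonded to O3, which bears a methyl group. In the second, C9 and C2 are joined by a double bond, and each of them carries one amino group and one hydrogen, the two amino groups standing on the same side of the double bond. Both channels break O3-N5 and place its two atoms on the two alkene carbons, the reacting atoms making a ring of four atoms at the transition state. In channel 2, `[H]/N=[N:5]\[O:3]C.N/[CH:9]=[CH:2]\N>>[H]/N=[N:5]\[CH:2](N)[CH:9](N)[O:3]C`, the bonds N5-C2 and O3-C9 form. In channel 1, `[H]/N=[N:5]\[O:3]C.N/[CH:9]=[CH:2]\N>>[H]/N=[N:5]\[C@@H:9](N)[C@@H:2](N)[O:3]C`, the bonds N5-C9 and O3-C2 form. In either product C2-C9 is drawn as a single bond, one carbon bearing the diazenyl group and the neighbouring carbon the methoxy group. Since the two alkene carbons are equivalent, the two channels make and break the same bonds. One product is drawn without stereo marks on these carbons, so the drawing does not tell whether the products differ. The reaction gives both enantiomers, and the hand drawn cannot explain any gap between the two channels' numbers.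

The forecaster reasoned that the two alkene carbons carry the same substituents, so that exchanging them should only reproduce the alkene. It reasoned that the two transition states would be mirror-related arrangements with the same groups next to the changing bonds. Any remaining difference was expected to come only from how the methyl group and the amino hydrogens are arranged in the two optimised structures.

The transition states come next, and one convention is needed for them: bond orders are Wiberg bond orders in the IAO basis and charges are IAO charges, at B3LYP-D3(BJ)/def2-SVP on the data set's geometries. In channel 2, N5-C2 stands at 47% of its change in bond order at the transition state of channel 2, and O3-C9 stands at 18% of its change in bond order. On these two bonds, N5-C2 is further along than O3-C9 at the transition state of channel 2, and at the transition state of channel 2, O3-N5 is further along than O3-C9. In channel 1, N5-C9 stands at 35% of its change in bond order at the transition state of channel 1, and O3-C2 stands at 16% of its change in bond order. Here O3-N5 is further along than N5-C9 at the transition state of channel 1, and at the transition state of channel 1, N5-C9 is further along than O3-C2. Set side by side, the two channels are about the same in the share of its change in bond order that O3-N5 has made and the charge on N5, all at the transition state. The calculation gives for channel 2 -0.08 e on C2 at the transition state of channel 2 and 0.10 e on C9. For channel 1 it gives -0.09 e on C9 at the transition state of channel 1 and 0.10 e on C2. On the oxygen, the charge on O3 at the transition state of channel 2, -0.57 e, is more positive than that at the transition state of channel 1, -0.60 e.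

Now the energies, for which what follows is electronic energy at B3LYP-D3/TZVP in the gas phase wherever nothing else is named, with each barrier counted from the separate reactants, each as the data set optimised it on its own. The energies are the RGD1 data set's own, at B3LYP-D3/TZVP; the set assigned each saddle point to its reaction with a trained classifier and reports no path followed from any of them at a DFT level; bond orders and charges are ours, at B3LYP-D3(BJ)/def2-SVP on the data set's geometries. On the two product sides the calculation finds that the reaction energy in electronic energy at B3LYP-D3/TZVP in the gas phase (between the molecules of the two sides, each as the data set optimised it on its own) on channel 1, -32.8 kcal/mol, and that on channel 2, -32.8 kcal/mol, are about the same. On the two barriers: the blind forecast that the two barriers would come out about the same holds: the barrier in electronic energy at B3LYP-D3/TZVP in the gas phase (above the separate reactants, each as the data set optimised it on its own) on channel 1, 34.5 kcal/mol, and that on channel 2, 35.2 kcal/mol, are about the same. By the calculation, the barrier in electronic energy at B3LYP-D3/TZVP in the gas phase (above the separate reactants, each as the data set optimised it on its own) of channel 2 and that of channel 1 lie 0.7 kcal/mol apart, which counts as about the same. Taken as a whole, the transition states computed for channel 1 and channel 2, which make and break the same bonds, lie too close in energy to rank.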